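The bonds that have to be made in `F[C:1]([CH:7]=[CH2:3])=[CH2:2].CC[CH:5]=[S:9]>>CC[C@@H:5]1[CH2:2][C:1](F)=[CH:7][CH2:3][S:9]1` are C2-C5 and C3-S9. The step drawn here, read from left to right, is a hetero-Diels-Alder reaction of a diene with a thiocarbonyl compound. The diene `[CH2:3]=[CH:7][C:1](=[CH2:2])F` is a chain of four carbons, C2, C1, C7 and C3, with methylene ends at C2 and C3, a fluorine on C1 and one hydrogen on C7. Its partner `CC[CH:5]=[S:9]` has a carbon-sulfur double bond, C5-S9, and C5 bears an ethyl group and one hydrogen. C2-C5 forms between a methylene end and the thiocarbonyl carbon; C3-S9 forms between the other methylene end and sulfur. No bond is lost outright. C5-S9 drops to a single bond, C2-C1 and C7-C3 each drop to a single bond, and C1-C7 rises to a double bond. New in the product `CC[C@@H:5]1[CH2:2][C:1](F)=[CH:7][CH2:3][S:9]1` is a six-membered ring of S9 and five carbons, in which C5 is a stereocentre bearing ethyl and hydrogen, and C1 bears fluorine on the new double bond. The two barriers are taken from the separated molecules; one level serves throughout, B3LYP-D3(BJ)/def2-SVP, for geometries and harmonic frequencies too; free energies are for ideal gases at 1 atm each, 298.15 K; in this class two molecules meet at the saddle point. The transition state computed for this step is the exo one. A Gibbs free energy of activation adds to the electronic barrier the changes in zero-point energy, thermal enthalpy and, times minus the temperature, entropy. For this step the calculation gives 4.7 kcal/mol in electronic energy and 19.1 kcal/mol in free energy: its correction is +14.4 kcal/mol. By itself the entropy term is +13.6 kcal/mol: two molecules that moved freely are one unit at the saddle point, and that motion is now vibration. Counted over 148 of the class's steps, the correction has a median of +14.7 kcal/mol; the middle four fifths reach from +13.8 kcal/mol to +15.8 kcal/mol; the step told here lies inside that range. On a further step of the class add 14.7 kcal/mol to the electronic barrier and keep a margin of 1.1 kcal/mol: that held in at least four of five counted steps. The rule's answer for this step is 19.4 kcal/mol, the calculated barrier 19.1 kcal/mol; they part by 0.3 kcal/mol: inside the margin.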